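`[H]/[N:4]=[NH+:6]\[C-:8](N)O.[CH4:1]`

C8 carries an amino group, a hydroxyl group and a formal negative charge, and right next to it N6 carries one hydrogen and a formal positive charge. The reaction as drawn is `[H]/[N:4]=[NH+:6]\[C-:8](N)O.[CH4:1]>>N[C:8](O)([NH:6][NH2:4])[CH3:1]`. The steps of one class all share one pattern of changing bonds between the same elements; in this step a carbon-carbon bond forms, a hydrogen-nitrogen bond forms, a carbon-hydrogen bond breaks and a nitrogen-nitrogen double bond becomes a single bond; the members are steps that start from two molecules, taken from a public data set and computed anew. For the class it counts which bonds change and which of them share an atom, nothing else in the molecules; no member has more than 9 non-hydrogen atoms. The molecule with the nitrogens is a short open chain, C8, N6 and N4 in a row, with a double bond between the two nitrogens and one hydrogen on the end atom N4. Its two formal charges stand on adjacent atoms, and the molecule as a whole is neutral. Its partner is methane, with C1 carrying four hydrogens, and H1 is one of those four. The C1-H1 bond breaks, and the two fragments of methane end up at opposite ends of the chain. At the carbon end, C8-C1 forms, joining the methane carbon to the carbon with the amino and hydroxyl groups. At the nitrogen end, N4-H1 forms, two bonds away from C8 with N6 lying between. In the product C8 bears a methyl group beside its amino and hydroxyl groups and N6, N4 bears two hydrogens, and the drawing has no formal charges left. In this class two molecules meet at the saddle point; its barriers here are measured from the separated molecules, at B3LYP-D3(BJ)/def2-SVP, gas phase, on that level's own geometries and harmonic frequencies. At absolute zero the vibrations still hold energy, the zero-point energy; its change up to the saddle point corrects the electronic barrier. -0.9 kcal/mol: that is the correction of this step, whose barrier is 27.1 kcal/mol in electronic energy and 26.2 kcal/mol with zero-point energy. 36 steps counted for the class: a median correction of -1.1 kcal/mol, four in five between -2.0 kcal/mol and -0.4 kcal/mol; this step's correction lies inside that range. With only the electronic barrier of a further step in hand: take off 1.1 kcal/mol, keep 0.9 kcal/mol as margin; at least four of five counted steps lay inside. On this step the rule predicts 26.0 kcal/mol, the calculation finds 26.2 kcal/mol, 0.2 kcal/mol away, inside the margin.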